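`COC(=O)[C:10]1=[C:9](OC(C)(C)C)[O:3][C:1](=[O:7])[C:4]1=[O:8]`

Two bonds, O3-C1 and C1-C4, have to be broken in the reaction `COC(=O)[C:10]1=[C:9](OC(C)(C)C)[O:3][C:1](=[O:7])[C:4]1=[O:8]>>COC(=O)[C:10]([C:9](OC(C)(C)C)=[O:3])=[C:4]=[O:8].[C-:1]#[O+:7]`, and no pair of atoms that starts unbonded ends up bonded. The reactant `COC(=O)[C:10]1=[C:9](OC(C)(C)C)[O:3][C:1](=[O:7])[C:4]1=[O:8]` is a five-membered ring of C1, C4, C10, C9 and O3. C1 is a carbonyl carbon, double-bonded to O7 and joined to the ring oxygen O3. C4 is also a carbonyl carbon, double-bonded to O8 and joined to C1, so the two carbonyl groups are adjacent in the ring. C10 and C9 share the ring's carbon-carbon double bond; C10 bears the methyl ester group, and C9 bears the tert-butoxy group as well as O3.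

Cutting O3-C1 and C1-C4 takes C1 and O7 out of the ring as a unit, and that unit leaves as carbon monoxide, `[C-:1]#[O+:7]`, in which C1-O7 rises to a triple bond. What remains is an open chain, `COC(=O)[C:10](=[C:4]=[O:8])[C:9](=[O:3])OC(C)(C)C`. O3 stays on C9, where O3-C9 rises to a double bond, so C9 ends as the carbonyl carbon of a tert-butyl ester. C10-C9 drops to a single bond. C4 stays on C10, where C4-C10 rises to a double bond. C4-O8 is drawn double on both sides, so C4 ends with two double bonds, to C10 and to O8, as the central carbon of a ketene. Both ester groups stand on C10 in the open chain. One ring molecule thus gives two fragments, the ketene chain and carbon monoxide.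

No structure was relaxed in a solvent: each number there rests on single points at the gas-phase geometries and is set against the gas phase; energies are electronic, at B3LYP-D3(BJ)/def2-SVP, the barrier counted from the minimum at the reactant end of the path; 0.5 kcal/mol or less counts as about the same. For this fragmentation the calculation finds a barrier of 21.1 kcal/mol in the gas phase. C1 and O7 are the two atoms that leave, and the other ring atoms stay in one chain. In the conductor-like model acetonitrile raises the barrier by 5.1 kcal/mol and toluene raises it by 2.8 kcal/mol. In SMD acetonitrile raises the barrier by 5.9 kcal/mol and toluene raises it by 3.4 kcal/mol. The two continuum models part most for acetonitrile: SMD gives a barrier 0.8 kcal/mol higher than the conductor-like model. By charge is meant the IAO charge. The labelled atoms are, as drawn, the five ring atoms C1, C4, C10, C9 and O3 and the two carbonyl oxygens O7 and O8; the bonds that change at them are O3-C1 and C1-C4, which break, and O3-C9, C1-O7, C4-C10, C10-C9 and C4-O8, which change in bond order, though C4-O8 changes only in its computed order. The labelled atoms bear about as much charge, whatever its sign, at the transition state as at the reactant end of the path. Take 100 steps computed alike whose labelled atoms bear about as much charge, signs aside, at the transition state: acetonitrile in the conductor-like model lowers the barrier in 46 of them, leaves it about the same in 36 and raises it in 18; this step is among the 18 with the higher barrier; in SMD acetonitrile raises this step's barrier.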